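Which bonds have to be made and broken in `C[C:5]1=[CH:3][CH2:11][CH:6]=[C:9](c2ccc(Cl)cc2)[CH2:10]1>>C[c:5]1[cH:3][cH:11][cH:6][c:9](-c2ccc(Cl)cc2)[cH:10]1.[H][H]`? The step drawn here, read from left to right, is a loss of dihydrogen from a cyclohexa-1,4-diene to an arene. You make one bond, H11-H10, and you break two, H11-C11 and C10-H10. Where do these two hydrogens start? Look at the reactant: it is a six-membered carbon ring with two drawn double bonds, C3-C5 and C9-C6, and two methylene carbons, C11 and C10. H11 is one of the two hydrogens on C11, and H10 is one of the two hydrogens on C10. What are the neighbours of these carbons? C11 is bonded to C3 and C6, which each carry one hydrogen. C10 is bonded to C5 and C9; C5 carries a methyl group, and C9 carries a para-chlorophenyl group. You can see that H11 and H10 start on different carbons of the ring. What is new in the products? The six ring carbons now form a benzene ring, in which C11 and C10 each bear one hydrogen, and H11 and H10 make up a separate molecule of dihydrogen. On geometries from B3LYP-D3(BJ)/def2-SVP throughout: electronic energies in the gas phase, with barriers from the reactant at its lowest located minimum. From B3LYP-D3(BJ)/def2-SVP to B3LYP-D3(BJ)/def2-TZVP this step's barrier goes from 46.2 kcal/mol to 46.6 kcal/mol: by +0.4 kcal/mol. Eight of ten of the 100 steps of its class computed alike show a move between +0.2 kcal/mol and +0.6 kcal/mol, with a median of +0.4 kcal/mol: this step lies inside that span. For a next step computed alike expect the barrier at B3LYP-D3(BJ)/def2-TZVP within 0.2 kcal/mol of its barrier at B3LYP-D3(BJ)/def2-SVP plus the class's median: eight of ten or more of the counted steps lay inside. Taken as it is, this step's barrier at B3LYP-D3(BJ)/def2-SVP misses the one at B3LYP-D3(BJ)/def2-TZVP by 0.4 kcal/mol; once the median is added the distance is 0.0 kcal/mol (the sum: 46.6 kcal/mol): within the allowance. This step is one of the 100 steps counted.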